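`C=CC(=C)N[C:5](C)=[N+:9]=[CH-:7]`

Let us begin with the bonds. One bond has to be made: C5-C7 forms. You can read the rest off the drawing of the starting material, `C=CC(=C)N[C:5](C)=[N+:9]=[CH-:7]`. C5 carries a methyl group and the amino nitrogen that links it to the diene part. C5 is drawn with a double bond to N9, which bears the positive formal charge, and N9 is drawn with a double bond to C7, the carbon that bears the negative formal charge and one hydrogen. What happens when the two carbon ends of this three-atom chain meet? C5 and C7 are each already joined to N9, so a ring of three atoms closes. In the same step C5-N9 drops to a single bond. The outcome is `C=CC(=C)N[C:5]1(C)[CH:7]=[N:9]1`, in which both formal charges are gone and the butadienyl group on the amino nitrogen is drawn exactly as it was.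

Now to the energies, and you need a convention for them: what follows is electronic energy at B3LYP-D3(BJ)/def2-SVP in the gas phase wherever nothing else is named, with each barrier counted from the minimum at the reactant end of the path. The saddle point and the minima on both sides of it were optimised at this level, and every other level is a single point on those geometries.

Which questions are open? How high is the barrier of the ring closure? What does the dispersion term do to it? And what does the barrier become when another level is put on the same set of geometries?

Take the dispersion term to start with: at B3LYP-D3(BJ)/def2-SVP, in electronic energy, the D3(BJ) dispersion term moves the barrier, counted from the minimum at the reactant end of the path, by 0.2 kcal/mol, which counts as about the same. Then turn to the remaining level, where set against B3LYP-D3(BJ)/def2-SVP, ωB97M-V/def2-TZVP//B3LYP-D3(BJ)/def2-SVP lowers the barrier, counted from the minimum at the reactant end of the path, by 6.9 kcal/mol, both in electronic energy in the gas phase.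

With the shifts said, you can take in the barriers themselves, level by level: on the geometries optimised at B3LYP-D3(BJ)/def2-SVP, the saddle point's and those of the minima on both sides, the barrier in electronic energy above the minimum at the reactant end of the path in the gas phase comes to 30.9 kcal/mol at B3LYP-D3(BJ)/def2-SVP, 30.8 kcal/mol at B3LYP/def2-SVP and 24.1 kcal/mol at ωB97M-V/def2-TZVP.

What about the reaction energy of this closure? At the level of the geometries the calculation finds a -0.6 kcal/mol reaction energy in electronic energy between the minima at the two ends of the path at B3LYP-D3(BJ)/def2-SVP in the gas phase. With the dispersion term left out, the closure comes with a -0.5 kcal/mol reaction energy in electronic energy between the minima at the two ends of the path at B3LYP/def2-SVP//B3LYP-D3(BJ)/def2-SVP in the gas phase. The last single point yields a -8.4 kcal/mol reaction energy in electronic energy between the minima at the two ends of the path at ωB97M-V/def2-TZVP//B3LYP-D3(BJ)/def2-SVP in the gas phase.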